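`C[n:1]1[n:9][c:4](C2OCCO2)[o:2][c:3]1=O`

The bonds to ask about are C4-O2, N1-C3, C4-N9, C3-O2 and N9-N1, in the reaction `C[n:1]1[n:9][c:4](C2OCCO2)[o:2][c:3]1=O>>C[N-:1][N+:9]#[C:4]C1OCCO1.O=[C:3]=[O:2]`. As drawn, from left to right, this step is a loss of carbon dioxide from a 1,3,4-oxadiazol-2(3H)-one to a nitrile imine.

What is the reactant? `C[n:1]1[n:9][c:4](C2OCCO2)[o:2][c:3]1=O` holds a five-membered ring of two nitrogens, two carbons and one oxygen. Going round it, N1 is bonded to N9, N9 to C4, C4 to O2, O2 to C3, and C3 back to N1. As drawn, the nitrogens are neighbours, and O2 stands between the two ring carbons.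

What sits on these atoms? N1 carries a methyl group. N9 carries no substituent and has C4 and N1 as its two neighbours. C4 carries a saturated second ring of five atoms, attached through the carbon that stands between that ring's two oxygens. C3 carries a carbonyl oxygen outside the ring, so C3 is bonded to three atoms: that oxygen, O2 and N1.

Which bonds are lost? Two bonds break, C4-O2 and N1-C3. These two breaks open the ring and separate the unit of C3, O2 and the carbonyl oxygen from the rest. No bond forms between atoms that were unbonded in the reactant.

What is new in the products? C3-O2 rises to a double bond, and `O=C=O` leaves as carbon dioxide. C4-N9 rises to a triple bond in the open chain of `C[N-:1][N+:9]#[C:4]C1OCCO1`, where N9 bears a formal positive charge and N1 a formal negative charge.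

The geometries come from B3LYP-D3(BJ)/def2-SVP; the barriers, electronic energies in the gas phase, count from the reactant at its lowest located minimum. The barrier of this step: 54.5 kcal/mol at B3LYP-D3(BJ)/def2-SVP; 60.6 kcal/mol at ωB97M-V/def2-TZVP; the move, +6.1 kcal/mol. Of its class 82 steps are computed alike: for them that move has a median of +5.6 kcal/mol, and eight of ten lie between +5.0 kcal/mol and +6.7 kcal/mol: this step lies inside that span. In eight of ten or more of these steps the class's median, added to the barrier at B3LYP-D3(BJ)/def2-SVP, gave the barrier at ωB97M-V/def2-TZVP to within 1.1 kcal/mol: on a next step of the class computed alike allow for that much. For this step the sum is 60.1 kcal/mol and the barrier at ωB97M-V/def2-TZVP 60.6 kcal/mol: 0.5 kcal/mol apart, within the allowance; taken as it is, the barrier at B3LYP-D3(BJ)/def2-SVP misses that at ωB97M-V/def2-TZVP by 6.1 kcal/mol; this step is itself among the 82 steps counted.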